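A: The problem as set. Given `C[C:6](=[C:8]=[O:2])[NH:7][CH2:4][CH2:1]O>>C/[C:6](=[C:8](\[O-:2])[CH2:1]O)[NH+:7]=[CH2:4]`, how high is the barrier of this step, and what is its reaction energy? On the convention: the level is B3LYP-D3/TZVP in the gas phase and the energies are given in electronic energy, unless something else is named; a barrier is counted from the reactant as the data set optimised it on its own.
The energies are the RGD1 data set's own, at B3LYP-D3/TZVP; the set assigned the saddle point to this reaction with a trained classifier and reports no path followed from it at a DFT level; bond orders and charges are ours, at B3LYP-D3(BJ)/def2-SVP on the data set's geometries.

B: Begin with the drawn structures. Which bonds change?

A: In the reactant the nitrogen N7 bears a two-carbon chain, C4 and then C1, and C1 carries the hydroxyl group. N7 is also bonded to C6, which is double-bonded to the ketene carbon C8, and C8 is double-bonded to O2. In the product the hydroxymethyl carbon stands on C8. So C1-C4 breaks and C1-C8 forms. C4-N7 rises to a double bond, and C8-O2 drops to a single bond. The product is drawn with a positive formal charge on N7 and a negative one on O2.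

B: And the shape of the saddle point?

A: The reacting atoms C1, C4, N7, C6 and C8 form a ring of five atoms.

B: What would one expect for the barrier before seeing any number?

A: The forecaster mistook the four-atom frame of C4, N7, C6 and C8 for a three-atom one, and reasoned that a shift of an alkyl carbon over a three-atom frame is a poor orbital match. It reasoned that the migrating carbon would therefore be held weakly at both ends. The forecaster thought that the charges on nitrogen and oxygen would arrive only in part at the saddle point, and that the amino nitrogen and the ketene oxygen would give limited help. It expected the hydroxyl group to bring the saddle point down slightly, without deciding anything. From all this the forecaster expected a high barrier.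

B: What comes out?

A: The calculation gives a barrier of 52.4 kcal/mol in electronic energy at B3LYP-D3/TZVP in the gas phase (above the reactant as the data set optimised it on its own). The blind forecast of 48.0 kcal/mol for the barrier in electronic energy at B3LYP-D3/TZVP in the gas phase (above the reactant as the data set optimised it on its own) came out 4.4 kcal/mol too low.

B: And the two sides against each other?

A: The calculation gives a reaction energy of -2.7 kcal/mol in electronic energy at B3LYP-D3/TZVP in the gas phase (between the molecules of the two sides, each as the data set optimised it on its own). For the way back it gives a 55.2 kcal/mol reverse barrier in electronic energy at B3LYP-D3/TZVP in the gas phase (above the product as the data set optimised it on its own).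

B: Now the geometry. How long are the two bonds to C1 at the saddle point?

A: The forecaster expected both to be long and close to each other. It assumed a product above the reactant in energy, and it reasoned, mistakenly, that the breaking bond should therefore be slightly the shorter of the two; by Hammond's postulate an uphill step points to a late saddle point, with the breaking bond the longer.

B: The calculated lengths?

A: The saddle point shows lengths of 2.12 Å for C1-C8 and 2.19 Å for C1-C4 at the transition state. For the forming bond, the forecast of 2.20 Å for C1-C8 came out 0.08 Å too long, which counts as a hit. For the breaking bond, the forecast of 2.15 Å for C1-C4 came out 0.04 Å too short, which counts as a hit. But the guess that the breaking bond would be the shorter of the two did not hold.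

B: How far has each bond changed in bond order? Say what the term means.

A: On the scheme: the charges are IAO charges and the bond orders are of Wiberg's kind, in the IAO basis, at B3LYP-D3(BJ)/def2-SVP on the data set's geometries. The calculation gives a C1-C8 bond order of 0.40 at the transition state and a C1-C4 bond order of 0.39. As shares of the change, C1-C8 has made 42% of its change in bond order, and C1-C4 has made 60% of its change in bond order.

B: And the bonds around them in the ring?

A: The calculation gives a C4-N7 bond order of 1.30, a C8-O2 bond order of 1.84 and a C6-C8 bond order of 1.43.

B: Where does that place the saddle point?

A: On the mean, the two forming and breaking bonds have made 51% of their change in bond order on average, and this is a central transition state. The calculation also gives a synchronicity of 0.82 at the transition state.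

B: Then close it.

A: The answer: a barrier of 52.4 kcal/mol in electronic energy at B3LYP-D3/TZVP in the gas phase (above the reactant as the data set optimised it on its own); a reaction energy of -2.7 kcal/mol in electronic energy at B3LYP-D3/TZVP in the gas phase (between the molecules of the two sides, each as the data set optimised it on its own).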